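Two groups stand next to the reacting atoms in `CS(=O)(=O)[N:1]=[N+:2]=[N-:9].CC(=O)N[CH:3]=[CH2:8]>>CC(=O)N[C@H:3]1[N:9]=[N:2][N:1](S(C)(=O)=O)[CH2:8]1`. On the chain of three nitrogens, N1 carries the methanesulfonyl group, N2 stands in the middle and N9 is the bare terminus with nothing attached. On the carbon pair, C3 carries the nitrogen of the acetamide group, while C8 is a methylene end with hydrogens alone. Partner A is `CS(=O)(=O)[N:1]=[N+:2]=[N-:9]`, which bears N1, N2 and N9, and partner B is `[CH2:8]=[CH:3]NC(C)=O`, which bears C3 and C8. As drawn, from left to right, this step is a 1,3-dipolar cycloaddition of an azide to an alkene.

Which bonds have to change? The drawn product holds a five-membered ring, closed through N1, N2, N9, C3 and C8. N1 joins C8 and N9 joins C3, so two new bonds form, N1-C8 and N9-C3. C8-C3 drops to a single bond, and N1-N2 drops to a single bond as well.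

How close do the atoms of the new bonds stand at the saddle point? The optimised structure has lengths of 2.09 Å for N1-C8 and 2.23 Å for N9-C3 at the transition state. For scale, the path ends with N1-C8 measuring 1.47 Å at the product end of the path and N9-C3 measuring 1.50 Å.

To follow each bond along the path, a scale is needed: charges are IAO charges and bond orders are Wiberg bond orders in the IAO basis, at B3LYP-D3(BJ)/def2-SVP. Have the two new bonds come equally far? The calculation assigns a bond order of 0.35 for N1-C8 at the transition state and a bond order of 0.32 for N9-C3. N1-C8 and N9-C3 are about equally far along at the transition state.

And the bonds already in the drawing, N1-N2, C8-C3 and N2-N9? At the same point they show a bond order of 1.38 for N1-N2 at the transition state, a bond order of 1.50 for C8-C3 and a bond order of 2.11 for N2-N9.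

Where between the two ends of the path does this point lie? On average the two forming bonds stand at 35% of their change in bond order, and the saddle point is early. Is there any intermediate to stop at between the partners and the ring? The path runs in one stage.

Does charge pass between the partners on the way, and in which direction? Partner B has given up 0.13 e of charge at the transition state, and partner A has taken up 0.13 e of charge at the transition state.

Now the energy. Unless the sentence names something else, read every energy as electronic energy at PBE0-D3(BJ)/def2-TZVP on geometries from B3LYP-D3(BJ)/def2-SVP in the gas phase and every barrier as measured from the complex of the two partners. How high is the climb to the saddle point? The step faces a 23.0 kcal/mol barrier in electronic energy above the complex of the two partners at PBE0-D3(BJ)/def2-TZVP//B3LYP-D3(BJ)/def2-SVP in the gas phase.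

What does it cost to bend each partner into shape? The electronic distortion energy of partner A at B3LYP-D3(BJ)/def2-SVP in the gas phase, 27.0 kcal/mol, is larger than that of partner B, 9.2 kcal/mol.

Where does the step end, once the ring stands? The calculation arrives at a -22.8 kcal/mol reaction energy in electronic energy between the minima at the two ends of the path at PBE0-D3(BJ)/def2-TZVP//B3LYP-D3(BJ)/def2-SVP in the gas phase.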